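`Br[C:5]1=[CH:7][C@H:1]2O[C@@H:2]1[CH:3]=[CH:6]2`

Bromine sits on C5, and a single hydrogen sits on each of C1, C2, C3, C6 and C7, in the reaction as drawn: `Br[C:5]1=[CH:7][C@H:1]2O[C@@H:2]1[CH:3]=[CH:6]2>>Br[c:5]1[cH:7][cH:1]o[cH:2]1.[CH:6]#[CH:3]`. The step drawn here, read from left to right, is a retro-Diels-Alder loss of an alkyne from a 7-oxanorbornadiene to a furan.

The reactant, `Br[C:5]1=[CH:7][C@@H:1]2[CH:6]=[CH:3][C@H:2]1O2`, is a bicycle with two bridgehead carbons, C1 and C2, and each of them carries one hydrogen. Three bridges join these two carbons. One is a single oxygen atom, bonded to both C1 and C2, so that oxygen stands directly on each bridgehead. The second is the two-carbon unit of C7 and C5, joined by a double bond, with C7 bonded to C1 and C5 bonded to C2. The third is the two-carbon unit of C6 and C3, also joined by a double bond, with C6 bonded to C1 and C3 bonded to C2. Bromine is the one substituent other than hydrogen on the carbon frame. Its carbon, C5, is a direct neighbour of C2, whereas the neighbour of C1 on that bridge, C7, bears hydrogen. The C6 and C3 bridge bears hydrogen alone.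

Two bonds break in this step, C1-C6 and C2-C3, and each joins a bridgehead to the bridge that bears hydrogen alone. Once both are cut, C6 and C3 leave as the alkyne, `[CH:6]#[CH:3]`, each still with its hydrogen, and C3-C6 rises to a triple bond. The atoms left behind, C1, C7, C5, C2 and the oxygen, make up the five-membered ring of the furan, `Br[c:5]1[cH:7][cH:1]o[cH:2]1`. In that ring C1-C7 rises to a double bond, C5-C2 rises to a double bond, and C7-C5 drops to a single bond. The oxygen stays bonded to C1 and C2, which keep their hydrogens, and bromine stays on C5, now a ring carbon between C7 and C2.

A bond's progress is the share made of its change in Wiberg bond order from end to end of the path; the energies, electronic, in the gas phase, at B3LYP-D3(BJ)/def2-SVP, count from the minimum at the reactant end of the path. 37.3 kcal/mol up to the saddle point, +12.4 kcal/mol from end to end of the path. At the saddle point C1-C6 measures 2.19 Å (bond order 0.38) and C2-C3 measures 2.13 Å (bond order 0.40). 60%: so far, on the mean, the two breaking bonds have come at the saddle point; over 90 steps of the class, computed alike, the median is 60%, and the middle eight tenths run from 59% to 62%: this step lies at that median. Cut in two at their median reaction energy, +11.2 kcal/mol, these steps part so: the less uphill half has its saddle points at a median of 60%, the other half at 61%: in this class the two halves do not part clearly; this step is of the more uphill half. From class to class: of the 87 classes computed alike, the third whose median reaction energies are the most downhill (-107.9 kcal/mol to -31.5 kcal/mol) has its classes' saddle points at a median of 27%, the middle third 39%, the third at the uphill end (-9.5 kcal/mol to +39.7 kcal/mol) 51%; this step's class, at +11.2 kcal/mol, is of the last third; for related steps textbooks know this direction, the more downhill the earlier the saddle point, as the Hammond postulate.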